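Notes to self on what "the barrier" means for this cycloaddition. Start from the drawings. The dipole `[O-:4][N+:7]#[C:8]C(F)(F)F` is a chain of three reacting atoms, C8, N7 and O4, with a trifluoromethyl group on C8 and the formal negative charge on O4. The alkene `[CH2:3]=[C:1](SC)C(=O)OC` has a bare methylene end, C3, while C1 carries both a methyl ester group and a methylthio group. C8-C1 forms and O4-C3 forms, so a five-membered ring closes and C1 ends up with four non-hydrogen neighbours in `COC(=O)[C@]1(SC)CON=C1C(F)(F)F`. The reacting atoms form a ring of five atoms at the transition state, and the ester carbonyl group is s-cis to the reacting C1-C3 double bond.

From the structures, the forecaster reasoned that the trifluoromethyl group should make the dipole reactive. It thought the methylthio group on C1 would push the barrier up somewhat, and it expected the dipole's reactivity to offset that. A low barrier was therefore expected once entropy is left out. For the reaction energy, the forecaster argued that trading two pi bonds for two sigma bonds should release a lot of energy. It expected a small penalty from the lost conjugation of alkene and ester and from the fully substituted C1.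

Convention before any energy: the level is ωB97M-V/def2-TZVP//B3LYP-D3(BJ)/def2-SVP in the gas phase and the energies are given in electronic energy, unless something else is named; a barrier is counted from the separated molecules. For the saddle point the calculation finds a barrier of 14.0 kcal/mol in electronic energy above the separated molecules at ωB97M-V/def2-TZVP//B3LYP-D3(BJ)/def2-SVP in the gas phase. On the height, the blind forecast of 11.0 kcal/mol for the barrier in electronic energy above the separated molecules at ωB97M-V/def2-TZVP//B3LYP-D3(BJ)/def2-SVP in the gas phase came out 3.0 kcal/mol too low. The other side of the profile is a -50.3 kcal/mol reaction energy in electronic energy between the separate, relaxed molecules of the two sides at ωB97M-V/def2-TZVP//B3LYP-D3(BJ)/def2-SVP in the gas phase. The blind forecast of -44.0 kcal/mol for the reaction energy in electronic energy between the separate, relaxed molecules of the two sides at ωB97M-V/def2-TZVP//B3LYP-D3(BJ)/def2-SVP in the gas phase came out 6.3 kcal/mol too high.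

Now the same saddle point in other kinds of energy. Zero-point energy is the vibrational energy that a molecule keeps even in its lowest vibrational state. Adding it, going from electronic energy to electronic energy with zero-point energy at B3LYP-D3(BJ)/def2-SVP in the gas phase moves the barrier, counted from the separated molecules, by 0.4 kcal/mol, which counts as about the same. One step further, going from electronic energy to enthalpy at B3LYP-D3(BJ)/def2-SVP in the gas phase moves the barrier, counted from the separated molecules, by 0.1 kcal/mol, which counts as about the same. The free energy is where the number changes: going from electronic energy to free energy (harmonic, 1 atm) at B3LYP-D3(BJ)/def2-SVP in the gas phase raises the barrier, counted from the separated molecules, by 14.1 kcal/mol. That leaves a barrier of 28.1 kcal/mol in free energy (harmonic, 1 atm) above the separated molecules at ωB97M-V/def2-TZVP//B3LYP-D3(BJ)/def2-SVP in the gas phase. Changing only the standard state, I get a barrier of 26.2 kcal/mol in free energy (harmonic, 1 M) above the separated molecules at ωB97M-V/def2-TZVP//B3LYP-D3(BJ)/def2-SVP in the gas phase. Changing the treatment of the low modes at the original standard state, the result is a barrier of 28.6 kcal/mol in free energy (low modes after Grimme, 1 atm) above the separated molecules at ωB97M-V/def2-TZVP//B3LYP-D3(BJ)/def2-SVP in the gas phase. With both changes made, the same saddle point has a barrier of 26.7 kcal/mol in free energy (low modes after Grimme, 1 M) above the separated molecules at ωB97M-V/def2-TZVP//B3LYP-D3(BJ)/def2-SVP in the gas phase.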